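A: Take `N#Cc1cccc([C:2]([CH:1]=[CH2:4])=[N+:8]=[N-:7])c1>>N#Cc1cccc([C:2]2=[CH:1][CH2:4][N:7]=[N:8]2)c1`. One bond has to be made, C4-N7, and no bond has to be broken.

B: Which atoms are the two ends of that new bond?

A: C4 is the terminal methylene carbon of the vinyl group, and N7 is the outer nitrogen of the diazo group. Read along the reactant, N7, N8, C2, C1 and C4 form one open chain of five atoms.

B: So joining the two ends closes a ring. What size is it in the product?

A: Five-membered as drawn: C2, C1, C4, N7 and N8, which makes three carbons and two nitrogens.

B: C4 keeps its two hydrogens in the product. Where do the double bonds go?

A: C4-C1 and C2-N8 drop to single bonds and C1-C2 rises to a double bond. C4 then stands between C1 and N7 as a ring methylene, and C1 carries one hydrogen on both sides.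

B: And the nitrogens?

A: N8-N7 is drawn as a double bond on both sides. In the reactant N8 carries a formal plus charge and N7 a formal minus charge, while the product is drawn with no formal charges. N8 stays bonded to C2 throughout.

B: What about the aryl group?

A: The benzene ring stays on C2, and its cyano group stays meta to that attachment. Every bond that changes lies within the five chain atoms.

B: So one molecule turns into its isomer?

A: Yes. Reactant and product hold the same atoms, no partner comes in and nothing leaves.

B: Energies are electronic, at B3LYP-D3(BJ)/def2-SVP; the barrier is counted from the minimum at the reactant end of the path; each number in a solvent rests on single points at the gas-phase geometries and is set against the gas phase; 0.5 kcal/mol or less counts as about the same.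

A: The calculation finds a barrier of 23.8 kcal/mol in the gas phase for this closure.

B: With the conductor-like model, acetonitrile lowers the barrier by 0.3 kcal/mol; toluene lowers it by 0.1 kcal/mol: both count as about the same as in the gas phase.

A: With SMD, acetonitrile lowers the barrier by 0.9 kcal/mol; toluene lowers it by 0.6 kcal/mol.

B: Between the conductor-like model and SMD the barrier differs most for acetonitrile: by 0.6 kcal/mol, SMD's being the lower.

A: By charge is meant the IAO charge.

B: The labelled atoms are C1, C2 and C4 of the carbon chain and N7 and N8 of the diazo group: C4-N7 forms, C1-C2 rises to a double bond, C4-C1 and C2-N8 drop to single bonds, and N8-N7 stays drawn as a double bond.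

A: The labelled atoms bear 0.25 e less charge, whatever its sign, at the transition state than at the reactant end of the path.

B: In every 100 steps computed alike whose labelled atoms bear over 0.10 e less charge, signs aside, at the transition state, acetonitrile in the conductor-like model lowers the barrier in 30, raises it in 35 and leaves it about the same in 35: this step belongs to the 35 with about the same barrier; in SMD acetonitrile lowers this step's barrier.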